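The forecaster looked at `Fc1cccc([N:1]=[N+:5]=[N-:4])c1.C/[CH:6]=[CH:7]\OC(F)(F)F>>C[C@H:6]1[N:1](c2cccc(F)c2)[N:5]=[N:4][C@H:7]1OC(F)(F)F` and reasoned first that the oxygen on C7 should push electron density toward C6. The step drawn here, read from left to right, is a 1,3-dipolar cycloaddition of an azide to an alkene. Partner A is `[N-:4]=[N+:5]=[N:1]c1cccc(F)c1`, which bears N1, N4 and N5, and partner B is `C/[CH:6]=[CH:7]\OC(F)(F)F`, which bears C6 and C7.

Before anything is computed, the drawing can be read. N1 carries the fluorinated aryl ring, C6 carries the methyl group and C7 carries the trifluoromethoxy group. The product holds a five-membered ring. N1-C6 and N4-C7 are its new bonds, C6-C7 drops to a single bond, and N1-N5 drops to a single bond.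

The forecaster thought that the three fluorines would blunt the donation from that oxygen. C6 should still be the nucleophilic end of the double bond, and C7 should be the poorer carbon. The forecaster expected N1-C6 to be shorter than N4-C7 because the donor carbon C6 would bond to N1. The meta fluorine should slightly lower the orbital energies of the azide, and the oxygen should raise the donor orbital of the alkene. The forecaster judged that the trifluoromethoxy group would reduce this gain, and it guessed a figure for the barrier from these effects. The forecaster reasoned that the transition state would be central.

Those are expectations, and each has to be tested on its own. What has to be known first is whether anything stands between the two ends of the path. The path runs in one stage. That makes a single saddle point the object of every further question.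

How long are the forming bonds there? The optimised structure has an N1-C6 distance of 2.18 Å at the transition state, and the forecast of 2.15 Å for N1-C6 proved 0.03 Å too short, which counts as a hit. The second forming bond comes out with an N4-C7 distance of 2.09 Å, and the forecast of 2.30 Å for N4-C7 proved 0.21 Å too long. N4-C7 at the transition state, 2.09 Å, is shorter than N1-C6, 2.18 Å. The forecast that N1-C6 would be the shorter of the two does not hold. A length means little until it has a reference, so what are the values in the finished ring? The path ends with an N1-C6 distance of 1.47 Å at the product end of the path and an N4-C7 distance of 1.47 Å.

Distances still leave open how much bonding exists at the saddle point, and a second measure is needed. Bond orders are Wiberg bond orders in the IAO basis and charges are IAO charges, at B3LYP-D3(BJ)/def2-SVP. The forming bonds carry an N1-C6 bond order of 0.31 at the transition state and an N4-C7 bond order of 0.38. The bonds inherited from the starting molecules stand at an N1-N5 bond order of 1.38, a C6-C7 bond order of 1.47 and an N4-N5 bond order of 2.08.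

How far along the path does that place the structure? N1-C6 has made 33% of its change in bond order, and N4-C7 has made 38% of its change in bond order. The calculation also assigns a synchronicity of 0.92 at the transition state. On average the two forming bonds stand at 35% of their change in bond order at the transition state. The blind forecast that the transition state would be central does not hold: the transition state is early.

Energies come next, and their terms have to be fixed before any of them can be trusted. Unless the sentence names something else, read every energy as electronic energy at ωB97M-V/def2-TZVP on geometries from B3LYP-D3(BJ)/def2-SVP in the gas phase and every barrier as measured from the separated molecules. Which pair of frontier orbitals faces the narrower gap? The gap from the HOMO of partner A to the LUMO of partner B at B3LYP-D3(BJ)/def2-SVP, 6.7 eV, is larger than the gap from the HOMO of partner B to the LUMO of partner A at B3LYP-D3(BJ)/def2-SVP, 5.7 eV. How much charge crosses between the two molecules on the way up? Partner A has taken up 0.09 e of charge at the transition state, and partner B has given up 0.09 e of charge at the transition state.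

What does it cost to bring each molecule into its saddle-point shape, and how much comes back once they interact? The 23.3 kcal/mol of electronic energy to distort partner A, the 9.8 kcal/mol of electronic energy to distort partner B and the electronic interaction energy of -17.3 kcal/mol between them add up to the barrier of 15.8 kcal/mol in electronic energy above the separated molecules at B3LYP-D3(BJ)/def2-SVP in the gas phase.

Two questions remain, and the end of the path comes first: where does the step finish? It finishes with a reaction energy that comes to -29.4 kcal/mol in electronic energy between the separate, relaxed molecules of the two sides at ωB97M-V/def2-TZVP//B3LYP-D3(BJ)/def2-SVP in the gas phase. The last thing to ask is how high the climb stands. The calculation arrives at a barrier of 22.0 kcal/mol in electronic energy above the separated molecules at ωB97M-V/def2-TZVP//B3LYP-D3(BJ)/def2-SVP in the gas phase; the blind forecast of 20.5 kcal/mol for the barrier in electronic energy above the separated molecules at ωB97M-V/def2-TZVP//B3LYP-D3(BJ)/def2-SVP in the gas phase proved 1.5 kcal/mol too low, which counts as a hit.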